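Which bonds have to be made and broken, and between which named atoms, in `C/[C:3](N)=[CH:6]/C[CH:9]=O>>C[CH:3](N)[CH:6]1C[C:9]1=O`? A class here gathers steps in which the same bonds change; in this step a carbon-carbon bond forms, a carbon-hydrogen bond forms, a carbon-hydrogen bond breaks and a carbon-carbon double bond becomes a single bond; its fellow members are steps that start from one molecule, from a public data set, recomputed here. The class takes in which changing bonds share an atom and leaves out all else in a structure; in size the members go up to 9 non-hydrogen atoms.

Two bonds form, C3-H9 and C9-C6. One bond breaks, C9-H9. C3-C6 drops to a single bond. The reactant is an open chain of five carbon atoms. At one end, a methyl group stands on C3, which also carries an amino group and is joined by the double bond to C6. C6 bears one hydrogen and a methylene group, and this methylene group links it to C9. C9 is the aldehyde carbon at the other end of the chain, with its doubly bonded oxygen and H9 as the aldehyde hydrogen. The reacting atoms C3, C6, C9 and H9 form a ring of four atoms at the saddle point. C6 and C9 are already joined through the methylene group, so the new C9-C6 bond closes a three-membered ring of C6, the methylene carbon and C9. In the product, `C[CH:3](N)[CH:6]1C[C:9]1=O`, C9 is a ketone carbon within that ring, C3 bears the former H9 beside its methyl and amino groups, and C6 bears its hydrogen and C3 beside its two ring bonds.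

B3LYP-D3(BJ)/def2-SVP, gas phase, for energies, geometries and harmonic frequencies alike; in this class one molecule passes through the saddle point, and both barriers count from the minimum at the reactant end of the path. The zero-point energy is the vibrational energy left at absolute zero; the saddle point's share less the starting point's is added to the electronic barrier. This step's barrier: 68.9 kcal/mol in electronic energy, 66.3 kcal/mol with zero-point energy; the correction is -2.6 kcal/mol. 53 of this class's steps give a median correction of -3.5 kcal/mol; their middle four fifths span -4.1 kcal/mol to -2.7 kcal/mol; the step told here lies over that range. For a further step of the class: its electronic barrier less 3.5 kcal/mol, margin 0.8 kcal/mol: enough in at least four of five counted steps. What the median correction gives here, 65.4 kcal/mol, misses the computed 66.3 kcal/mol by 0.9 kcal/mol: outside the margin.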